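In the step `C[C@:4]12NC[N@@+:9]1(O)[CH-:1]2>>C[C:4]1=[CH:1][N:9](O)CN1`, a methyl group sits on C4, which also bears a ring nitrogen carrying one hydrogen; a hydroxy group sits on N9, which also bears a ring methylene group; and C1, bonded to both C4 and N9, carries one hydrogen. What changes in this step is this: a carbon-nitrogen bond breaks and a carbon-carbon single bond becomes a double bond; the class of this step holds steps that start from one molecule, taken from a public data set and computed anew, that share one pattern of such changes with it. In the steps of one class the same bonds change and the same ones share an atom; the members have at most 10 non-hydrogen atoms. The reactant is a neutral bicyclic molecule with two formal charges: N9 is a four-bonded cationic nitrogen and C1 a carbanionic carbon. C4, C1 and N9 make up a three-membered ring, while C4, N9, the methylene carbon and the hydrogen-bearing nitrogen make up a four-membered ring. The two rings share the N9-C4 bond, and C4 and N9 are drawn as stereocentres. That shared bond is the one that breaks, which leaves a single five-membered ring. C4-C1 rises to a double bond. In the product, which carries no formal charge, N9 is a three-bonded nitrogen and C1 is a doubly bonded ring carbon with its one hydrogen, and no stereocentre remains. In this class one molecule passes through the saddle point; level, geometries and harmonic frequencies: B3LYP-D3(BJ)/def2-SVP, gas phase; both barriers count from the minimum at the reactant end of the path. To the electronic barrier is added the change in zero-point energy, the energy that a molecule's vibrations keep even at absolute zero. The electronic barrier of this step, 9.9 kcal/mol, becomes 8.4 kcal/mol with zero-point energy: the correction amounts to -1.5 kcal/mol. Over 74 counted steps of the class: a median correction of -1.1 kcal/mol, -1.4 kcal/mol to -0.7 kcal/mol for four in five; this step's correction lies under that range. On a further step of the class take 1.1 kcal/mol off the electronic barrier and keep a margin of 0.4 kcal/mol: that held in at least four of five counted steps. Checked on this step itself: 8.8 kcal/mol from the rule, 8.4 kcal/mol from the calculation, a distance of 0.4 kcal/mol, inside the margin; the margin is the greater distance from the median to an end of the range, so a step past the end nearer the median may still fall inside it.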